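Which bonds change in the step `C/N=C1/[C@@H]2[CH2:4][C@@H:9]2[O:1]1>>C/N=C1/[C@H]([CH3:4])[C-:9]=[O+:1]1`, and what barrier does the calculation give for it? C9 carries H9 and is bonded to O1, to C4 and to an unlabelled methine carbon; C4 is a methylene carbon bonded to C9 and to that same methine carbon; O1 joins C9 to the carbon that bears the methylimino group. The steps of its class are taken from two public data sets and computed anew: those in which the same pattern of bonds between the same elements forms, breaks and changes in order.

The reactant is an uncharged fused bicycle: a three-membered carbocycle shares one carbon-carbon bond with a four-membered ring that holds the oxygen. Reactant and product are isomers, with one molecule on each side of the arrow. H9 passes from C9 to C4: C9-H9 breaks and C4-H9 forms. C9-C4 breaks in the same step, and this opens the carbocycle. O1-C9 rises to a double bond. At the saddle point C4, C9 and H9 form a three-membered ring, and O1-C9 lies outside it.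

The four-membered ring remains in the product, and the methine carbon now bears a methyl group made up of C4 and the former H9. The methine carbon carries its own hydrogen on both sides of the arrow, and the imine carbon keeps its double bond to the nitrogen, which keeps its methyl group. C9 is left bonded to O1 and to the methine carbon alone, with a formal negative charge, and O1 has a formal positive charge.

Both barriers are electronic energies in the gas phase, counted from the minimum at the reactant end of the path, on geometries from B3LYP-D3(BJ)/def2-SVP. The barrier of this step: 58.4 kcal/mol at M06-2X/def2-TZVP; 56.2 kcal/mol at ωB97M-V/def2-TZVP; the move, -2.2 kcal/mol. The 223 steps of its class computed alike show -0.8 kcal/mol in the median for that change, eight of ten between -2.2 kcal/mol and -0.2 kcal/mol: this step lies at the lower edge of that span. What to allow for on a next step of this class computed alike: 1.4 kcal/mol around the barrier at M06-2X/def2-TZVP with the class's median added, as in eight of ten or more of these steps. This step's own sum, 57.6 kcal/mol, misses its barrier at ωB97M-V/def2-TZVP by 1.4 kcal/mol: within the allowance; taken as it is, the barrier at M06-2X/def2-TZVP misses that at ωB97M-V/def2-TZVP by 2.2 kcal/mol; this step is itself among the 223 steps counted.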